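What changes in this imine when its hydrogen moves, and what does the barrier come to? Start with the groups around the reacting atoms in `N#CC/[N:6]=[CH:7]/[C:5]1=[C:4]([CH3:9])CCCC1>>N#CC[NH:6]/[CH:7]=[C:5]1/CCCC[C:4]1=[CH2:9]`: N6 carries a methylene that bears the cyano group, and a double bond joins it to C7, which carries one hydrogen and sits on C5. A double bond joins C5 to C4, and C4 bears the methyl carbon C9, which holds H9. As drawn, from left to right, this step is a [1,5] sigmatropic shift of hydrogen from a methyl group, cis to the imine carbon and facing the lone pair of nitrogen, to the nitrogen of a 1-azadiene, giving a dienamine. The carbocycle of the reactant has six ring atoms, four of them methylene groups. The H9-C9 bond breaks and the H9-N6 bond forms, so the hydrogen passes between the two ends of the chain C9, C4, C5, C7, N6. Along that chain, C9-C4 rises to a double bond, C5-C7 rises to a double bond, C4-C5 drops to a single bond and C7-N6 drops to a single bond. What is new in the product, `[CH2:9]=[C:4]1CCCC/[C:5]1=[CH:7]/[NH:6]CC#N`, is an amine nitrogen N6 bearing the N-H bond, a terminal methylene at C9, and an exocyclic double bond on each of C4 and C5. Geometries from B3LYP-D3(BJ)/def2-SVP; on them electronic energies in the gas phase, barriers from the reactant at its lowest located minimum. Between B3LYP-D3(BJ)/def2-SVP and ωB97M-V/def2-TZVP this step's barrier moves by +4.5 kcal/mol: from 29.9 kcal/mol to 34.4 kcal/mol. The median move among 193 steps of its class computed alike is +4.1 kcal/mol; eight of ten of those steps lie between +3.4 kcal/mol and +4.7 kcal/mol: this step lies inside that span. The ωB97M-V/def2-TZVP barrier of a next step computed alike is estimated from its B3LYP-D3(BJ)/def2-SVP barrier by adding the class's median, and 0.7 kcal/mol is the allowance: it held in eight of ten or more of these steps. Taken as it is, this step's barrier at B3LYP-D3(BJ)/def2-SVP misses the one at ωB97M-V/def2-TZVP by 4.5 kcal/mol; once the median is added the distance is 0.4 kcal/mol (the sum: 34.0 kcal/mol): within the allowance. This step is itself among the 193 steps counted.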